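How do `C#[N+][CH2-]` and `C#CCF` turn into a ring, and what does the path between them look like?

Good question; let us take it slowly and begin at the reactant end of the path, with the two molecules as drawn. The whole step reads `[CH:5]#[N+:6][CH2-:7].FC[C:4]#[CH:1]>>FC[C:4]1=[CH:1][CH2:7][N:6]=[CH:5]1`. The step drawn here, read from left to right, is a 1,3-dipolar cycloaddition of a nitrile ylide to an alkyne.

Look at the left-hand molecule atom by atom. C5 carries one hydrogen and a triple bond to N6. N6 bears the formal positive charge and has C5 and C7 as its two neighbours. C7 is a methylene end with the formal negative charge. So this molecule is a chain of three heavy atoms with a carbon at each end. Now the right-hand molecule. C4 and C1 are the two alkyne carbons: C1 carries a hydrogen, and C4 carries the fluoromethyl group.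

Compare all that with the far side of the arrow. Two bonds form, C5-C4 and C7-C1, each joining one end of the chain to one alkyne carbon. C4-C1 and C5-N6 are each drawn triple on the left of the arrow and double on the right. The fluoromethyl group stays on C4 on both sides. The product holds a five-membered ring with one nitrogen in it.

Two conventions come in here, so that the numbers mean one thing throughout. What follows is electronic energy at B3LYP-D3(BJ)/def2-SVP in the gas phase wherever nothing else is named, with each barrier counted from the complex of the two partners. Also, by bond order is meant the Wiberg bond order in the IAO basis, by charge the IAO charge.

Now follow the path, keeping your eye on the atoms of the two new bonds. Where does the transition state lie? The transition state comes at 25% of the stretch of the path in which the bonds change. Looking at C5-C4 and C7-C1 there, we find that at 25% of the stretch of the path in which the bonds change the electronic energy at B3LYP-D3(BJ)/def2-SVP in the gas phase is 7.5 kcal/mol above the complex of the two partners, with C5-C4 at 2.48 Å (bond order 0.19), C7-C1 at 2.41 Å (0.23).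

How high is the climb from the complex? In the calculation it comes out as a 7.5 kcal/mol barrier in electronic energy above the complex of the two partners at B3LYP-D3(BJ)/def2-SVP in the gas phase. Beside it stands an 8.9 kcal/mol barrier in electronic energy above the complex of the two partners at ωB97M-V/def2-TZVP//B3LYP-D3(BJ)/def2-SVP in the gas phase.

How far have the bond changes come at that saddle point? Judged by how far the bond changes have come at the transition state, 19% on average (under 40% early, over 60% late), the transition state is early; the per cent of the stretch says where it lies on the way, which is another measure. The path runs in one stage.

Turn now to C5-C4 and C7-C1 once more, where we find that at 75% of the stretch of the path in which the bonds change the electronic energy at B3LYP-D3(BJ)/def2-SVP in the gas phase is 39.6 kcal/mol below the complex of the two partners, with C5-C4 at 1.92 Å (bond order 0.80), C7-C1 at 1.80 Å (0.88). At 75% of that stretch the path is not yet at its end: the energy there lies 50.6 kcal/mol above the minimum at the product end of the path. The calculation gives the whole step a -90.2 kcal/mol reaction energy in electronic energy between the minima at the two ends of the path at B3LYP-D3(BJ)/def2-SVP in the gas phase.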